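I start from the drawing: `Clc1ccc([N:8]=[N+:7]=[N-:2])cc1.C[C:3]([N+](=O)[O-])=[CH2:5]>>C[C@:3]1([N+](=O)[O-])[N:8](c2ccc(Cl)cc2)[N:7]=[N:2][CH2:5]1`. C3 carries a methyl group and a nitro group. C5 is a bare methylene end. N8 carries the para-chlorophenyl ring, and N2 is the terminal nitrogen of the azide. Two bonds form, N8-C3 and N2-C5, so a five-membered ring closes. C3-C5 drops to a single bond, and N8-N7 drops to a single bond. I commit to that bookkeeping before anything else.

The step drawn here, read from left to right, is a 1,3-dipolar cycloaddition of an azide to an alkene.

Before any number, I take the reasoning of a blind forecast that worked from the structures alone. The forecaster reasoned that azides are sluggish partners and that bending the linear azide has a distortion cost. It thought the nitro group should activate the alkene. The forecaster argued that a quaternary C3 would push the cost back up, and that the conjugation of the nitro group with the double bond would be lost. The forecaster reasoned that two sigma bonds replacing two pi bonds should release energy. It expected the new ring, the quaternary carbon and the lost conjugation to temper that release.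

Now I need the energies, so I fix what they mean. What follows is electronic energy at ωB97M-V/def2-TZVP on geometries from B3LYP-D3(BJ)/def2-SVP in the gas phase wherever nothing else is named, with each barrier counted from the separated molecules.

How high is the climb? The calculation gives a barrier in electronic energy above the separated molecules at ωB97M-V/def2-TZVP//B3LYP-D3(BJ)/def2-SVP in the gas phase that comes to 17.2 kcal/mol. The blind forecast of 21.0 kcal/mol for the barrier in electronic energy above the separated molecules at ωB97M-V/def2-TZVP//B3LYP-D3(BJ)/def2-SVP in the gas phase was 3.8 kcal/mol too high.

I keep the structures and change only the method. Keeping the structures of the saddle point and of the minima on both sides as B3LYP-D3(BJ)/def2-SVP gave them, the barrier in electronic energy above the separated molecules in the gas phase is 10.5 kcal/mol at B3LYP-D3(BJ)/def2-SVP, 10.4 kcal/mol at PBE0-D3(BJ)/def2-SVP, 14.2 kcal/mol at PBE0-D3(BJ)/def2-TZVP, 16.2 kcal/mol at ωB97X-D/6-311+G(d,p) and 17.2 kcal/mol at ωB97M-V/def2-TZVP.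

I take the shifts one at a time. Set against B3LYP-D3(BJ)/def2-SVP, PBE0-D3(BJ)/def2-SVP//B3LYP-D3(BJ)/def2-SVP moves the barrier, counted from the separated molecules, by 0.1 kcal/mol, which counts as about the same, both in electronic energy in the gas phase. Next, set against B3LYP-D3(BJ)/def2-SVP, PBE0-D3(BJ)/def2-TZVP//B3LYP-D3(BJ)/def2-SVP raises the barrier, counted from the separated molecules, by 3.7 kcal/mol, both in electronic energy in the gas phase. Then, set against B3LYP-D3(BJ)/def2-SVP, ωB97X-D/6-311+G(d,p)//B3LYP-D3(BJ)/def2-SVP raises the barrier, counted from the separated molecules, by 5.7 kcal/mol, both in electronic energy in the gas phase.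

I move on to where the step leads. The path ends with a -23.3 kcal/mol reaction energy in electronic energy between the minima at the two ends of the path at ωB97M-V/def2-TZVP//B3LYP-D3(BJ)/def2-SVP in the gas phase. I also record a -17.0 kcal/mol reaction energy in electronic energy between the minima at the two ends of the path at B3LYP-D3(BJ)/def2-SVP in the gas phase. The step also has a -29.7 kcal/mol reaction energy in electronic energy between the separate, relaxed molecules of the two sides at ωB97M-V/def2-TZVP//B3LYP-D3(BJ)/def2-SVP in the gas phase. The blind forecast of -20.0 kcal/mol for the reaction energy in electronic energy between the separate, relaxed molecules of the two sides at ωB97M-V/def2-TZVP//B3LYP-D3(BJ)/def2-SVP in the gas phase was 9.7 kcal/mol too high.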